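A ring of six atoms carries the change of bonding in this series, and the bromo member serves as the drawing: `Br[c:8]1o[cH:7][cH:2][cH:5]1.N#Cc1cccc([CH:3]=[O:9])c1>>N#Cc1cccc([C@@H:3]2[C@@:8]3(Br)O[C@H:7]([CH:2]=[CH:5]3)[O:9]2)c1`. Its two partners are `Br[c:8]1[cH:5][cH:2][cH:7]o1`, a furan with the varied group on C8, and `N#Cc1cccc([CH:3]=[O:9])c1`, an aldehyde whose benzene ring bears a cyano group. Four atoms of the ring come from the furan, namely C8, C5, C2 and C7, and two come from the aldehyde, namely C3 and O9. Two bonds form: C8-C3 forms between a furan carbon and the aldehyde carbon, and C7-O9 forms between the other furan carbon next to the ring oxygen and the aldehyde oxygen. As drawn, C3-O9 drops to a single bond, C8-C5 drops to a single bond, C2-C7 drops to a single bond, and C5-C2 rises to a double bond. The product, `N#Cc1cccc([C@H:3]2[O:9][C@H:7]3[CH:2]=[CH:5][C@:8]2(Br)O3)c1`, has C8 and C7 as bridgeheads joined by three bridges: the furan oxygen, the pair C5 and C2, and the pair C3 and O9.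

What differs between the members sits on one atom. C8 bears the bromo group in `Br[c:8]1[cH:5][cH:2][cH:7]o1`, the ethyl group in `CC[c:8]1[cH:5][cH:2][cH:7]o1`, the methoxy group in `CO[c:8]1[cH:5][cH:2][cH:7]o1`, the methylthio group in `CS[c:8]1[cH:5][cH:2][cH:7]o1` and the chloro group in `Cl[c:8]1[cH:5][cH:2][cH:7]o1`. The aldehyde partner is the same throughout, and C7 bears hydrogen in every member. The reacting atoms form a ring of six atoms in all five members, and the varied group stands directly on one of them. As drawn, the members fall into three sets by the atom that the group places on C8: a halogen in the bromo and chloro members, an oxygen or a sulfur carrying a methyl group in the methoxy and methylthio members, and a carbon in the ethyl member.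

Several questions stand open. How high is the barrier in each member? Which other quantity changes from member to member along with it? How far have the two new bonds come at the transition state, and how evenly?

Heights need a common reference: unless the sentence names something else, read every energy as electronic energy at ωB97M-V/def2-TZVP on geometries from B3LYP-D3(BJ)/def2-SVP in the gas phase and every barrier as measured from the separated molecules. The halogen of the bromo member and the carbon of the ethyl member make one pair to set side by side: the barrier in electronic energy above the separated molecules at ωB97M-V/def2-TZVP//B3LYP-D3(BJ)/def2-SVP in the gas phase for the bromo member, 21.9 kcal/mol, and that for the ethyl member, 21.9 kcal/mol, are about the same. The methylthio and chloro members make a second pair: the barrier in electronic energy above the separated molecules at ωB97M-V/def2-TZVP//B3LYP-D3(BJ)/def2-SVP in the gas phase for the methylthio member, 22.6 kcal/mol, and that for the chloro member, 22.1 kcal/mol, are about the same. The calculation assigns the methoxy group a 23.1 kcal/mol barrier in electronic energy above the separated molecules at ωB97M-V/def2-TZVP//B3LYP-D3(BJ)/def2-SVP in the gas phase for the methoxy member. The spread over the five comes to a range of 1.2 kcal/mol between the lowest and the highest value of the barrier in electronic energy above the separated molecules at ωB97M-V/def2-TZVP//B3LYP-D3(BJ)/def2-SVP in the gas phase in the series.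

Does the reaction energy change from member to member along with the barrier? In rising order of the reaction energy in electronic energy between the separate, relaxed molecules of the two sides at ωB97M-V/def2-TZVP//B3LYP-D3(BJ)/def2-SVP in the gas phase: the methoxy member, -1.5 kcal/mol; the chloro member, -0.1 kcal/mol, and the bromo member, 0.0 kcal/mol, about the same; the ethyl member, 1.2 kcal/mol, and the methylthio member, 1.5 kcal/mol, about the same.

The next quantity is the bonding at the saddle point. The bond orders are of Wiberg's kind, in the IAO basis, at B3LYP-D3(BJ)/def2-SVP. Where on the path does the saddle point stand? The transition state is central in all five members. How far have the two new bonds come in each set of members? For the halogen set, C8-C3 has made 59% of its change in bond order at the transition state of the bromo member, and C7-O9 has made 48% of its change in bond order. Next in that set, C8-C3 has made 58% of its change in bond order at the transition state of the chloro member, and C7-O9 has made 47% of its change in bond order. The carbon set has one member: C8-C3 has made 61% of its change in bond order at the transition state of the ethyl member, and C7-O9 has made 47% of its change in bond order. With oxygen on C8, C8-C3 has made 58% of its change in bond order at the transition state of the methoxy member, and C7-O9 has made 48% of its change in bond order. With sulfur on C8, C8-C3 has made 58% of its change in bond order at the transition state of the methylthio member, and C7-O9 has made 50% of its change in bond order.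

How evenly do the bonds change across the five saddle points? The halogen set has a synchronicity of 0.90 at the transition state of the bromo member and a synchronicity of 0.89 at the transition state of the chloro member. The set with oxygen or sulfur on C8 has a synchronicity of 0.91 at the transition state of the methoxy member and a synchronicity of 0.92 at the transition state of the methylthio member. The carbon set has a synchronicity of 0.87 at the transition state of the ethyl member.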